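On seeing the structures, the forecaster thought of a cyclic fragmentation of the retro-ene family. Let us put the reactant on the board: `CC(C)([N:3]=[O:5])[CH2:9][CH2:7][OH:1]`. A quaternary carbon carries two methyl groups, the nitroso group with N3 and O5, and a chain that runs through C9 and C7 to the hydroxyl oxygen O1, which holds H1. The products are `CC1(C)[CH2:9][N:3]1[OH:5]` and `[CH2:7]=[O:1]`. Reading the two sides against each other, we see four bonds that must change as drawn. O1-H1 breaks. O5-H1 forms. C7-C9 breaks, and that releases C7 with O1 as formaldehyde. C9-N3 forms, so a three-membered ring closes. The atoms H1, O1, C7, C9, N3 and O5 make up a ring of six in the transition state.

Now the reasoning toward the barrier. The forecaster reasoned that a six-membered array should organize the electron flow reasonably well. It thought the case would be harder than an ordinary retro-ene, because the electrons released at C9 would go into a new sigma bond of a small ring and not into a pi bond. The forecaster argued that the two methyl groups should help ring closure slightly, and that the nitroso oxygen should accept the hydrogen readily. It reasoned that the new carbonyl group would partly pay for the cost of the small ring. The barrier was therefore expected to lie somewhat below that of an unactivated retro-ene, yet it was still expected to be a demanding one.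

On the look of the saddle point, the forecaster assumed that hydrogen transfer and carbon-carbon scission would run roughly synchronously, and that the reaction would be close to thermoneutral. The forecaster concluded that the transition state should sit in the middle of the path. The carbon-carbon bond was expected to be clearly stretched, and H1 was pictured as shared between the two oxygens.

Now we turn to what the calculation gives, geometry to begin with. The calculation starts from C7-C9 at 1.53 Å at the reactant end of the path and O1-H1 at 0.97 Å. At the saddle point it finds C9-N3 at 1.93 Å and O5-H1 at 1.19 Å and C7-C9 at 2.18 Å and O1-H1 at 1.21 Å at the transition state. A word on conventions before we ask how much of each bond is there: bond orders are Wiberg bond orders in the IAO basis and charges are IAO charges, at B3LYP-D3(BJ)/def2-SVP. For the two bonds being made, the bond order of C9-N3 at the transition state, 0.48, and that of O5-H1, 0.44, are about the same. For the two being given up, the bond order of C7-C9 at the transition state, 0.41, and that of O1-H1, 0.42, are about the same. Across the set, on average the four forming and breaking bonds stand at 54% of their change in bond order at the transition state. As for the course of the path, the path has a single stage.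

Next we need energies, and for these what follows is electronic energy at ωB97M-V/def2-TZVP on geometries from B3LYP-D3(BJ)/def2-SVP in the gas phase wherever nothing else is named, with each barrier counted from the minimum at the reactant end of the path. The calculation gives a reaction energy of 19.8 kcal/mol in electronic energy between the minima at the two ends of the path at ωB97M-V/def2-TZVP//B3LYP-D3(BJ)/def2-SVP in the gas phase. At this level and between these minima, the reaction is more uphill than the forecaster's guess of close to thermoneutral. For the climb we can ask three functionals at once: the same saddle point gives a barrier in electronic energy above the minimum at the reactant end of the path in the gas phase of 55.0 kcal/mol at B3LYP-D3(BJ)/def2-SVP, 59.2 kcal/mol at M06-2X/def2-TZVP and 60.7 kcal/mol at ωB97M-V/def2-TZVP.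

That leaves the verdicts, item by item. On the height of the climb: the blind forecast of 38.0 kcal/mol for the barrier in electronic energy above the minimum at the reactant end of the path at ωB97M-V/def2-TZVP//B3LYP-D3(BJ)/def2-SVP in the gas phase came out 22.7 kcal/mol too low. On the place of the saddle point along the path: the blind forecast that the transition state would be central holds: the saddle point is central. On the carbon-carbon distance: the blind forecast of 2.10 Å for C7-C9 at the transition state came out 0.08 Å too short, which counts as a hit. On the hydroxyl bond: the forecast of 1.25 Å for O1-H1 came out 0.04 Å too long, which counts as a hit.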